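`C[N:7]1[C:9](=[O:1])[C:8](=O)[C:2](Cl)=[C:5]1c1c(F)c(F)c(F)c(F)c1F>>C/[N:7]=[C:5](\c1c(F)c(F)c(F)c(F)c1F)[C:2](Cl)=[C:8]=O.[C-:9]#[O+:1]`

`COC(=O)c1ccc([C:5]2=[C:2](Cl)[C:8](=O)[C:9](=[O:1])[N:7]2C)cc1>>COC(=O)c1ccc(/[C:5]([C:2](Cl)=[C:8]=O)=[N:7]\C)cc1.[C-:9]#[O+:1]`

The two reactions shown share their class: either one, taken from left to right as drawn, is a loss of carbon monoxide from a pyrrole-2,3-dione to an imidoylketene.

Same in the pentafluorophenyl member and the 4-(methoxycarbonyl)phenyl member: the left-hand side is one molecule with a five-membered ring, and the right-hand side is two molecules, an open-chain imidoylketene and carbon monoxide. Going round the ring: N7, C9, C8, C2, C5, back to N7. N7 carries a methyl group, C2 a chlorine, and C9 and C8 each a carbonyl oxygen, the one on C9 being O1.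

Two bonds break: N7-C9 and C9-C8. C9 and O1 are the carbon monoxide of the right-hand side; C9-O1 is drawn double on the left and triple on the right. N7-C5 rises to a double bond. C8-C2 rises to a double bond, and C2-C5 drops to a single bond. C8 is the central ketene carbon on the right, joined to C2 and to its oxygen. No bond on the right joins two atoms that are unbonded on the left.

The one group that is changed stands on C5, an atom whose bonds change, on both sides: pentafluorophenyl in the pentafluorophenyl member, 4-(methoxycarbonyl)phenyl in the 4-(methoxycarbonyl)phenyl member. On the left C5 is part of the ring with N7 and C2; on the right it is a chain atom bonded to N7 and C2. In the 4-(methoxycarbonyl)phenyl member the ester group stands further off, at the position of the benzene ring opposite the carbon bonded to C5.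

Which member has the lower, that is the more negative, reaction energy is said only for differences above 1.0 kcal/mol; right-hand side less left-hand side, taken between the separate, relaxed molecules of the two sides: that is either member's reaction energy; the four reaction energies are computed at B3LYP-D3(BJ)/def2-SVP for the gas phase; the same structures, optimised at B3LYP-D3(BJ)/def2-SVP, are used for both kinds of energy, and the harmonic frequencies come from that level; in the zero-point-corrected energy each molecule's electronic energy is raised by the zero-point energy of its harmonic vibrations. For the reaction energy in electronic energy the calculation returns 43.8 kcal/mol for the pentafluorophenyl member and 46.5 kcal/mol for the 4-(methoxycarbonyl)phenyl member; the difference comes to 2.7 kcal/mol, and the lower value belongs to the pentafluorophenyl member. In the zero-point-corrected energy, 39.0 kcal/mol is computed as the reaction energy of the pentafluorophenyl member, 41.7 kcal/mol as that of the 4-(methoxycarbonyl)phenyl member; the difference comes to 2.7 kcal/mol, and the lower value belongs to the pentafluorophenyl member. Subtracting the pentafluorophenyl member's reaction energy from the 4-(methoxycarbonyl)phenyl member's gives the energy of a formal exchange: the 4-(methoxycarbonyl)phenyl member's reaction forwards, the pentafluorophenyl member's backwards. The shifts from electronic energy to the zero-point-corrected energy are -4.8 kcal/mol (the pentafluorophenyl member) and -4.8 kcal/mol (the 4-(methoxycarbonyl)phenyl member): the difference stays at +2.7 kcal/mol, the same to the tenth. In this class, where 202 pairs of 139 reactions are counted, the median shift of a reaction energy is 4.8 kcal/mol in size, the median change of a difference 0.1 kcal/mol; eight in ten differences change by 0.2 kcal/mol or less; 150 pairs can be ranked in electronic energy, and in the zero-point-corrected energy the ranking is unchanged in 149, reversed in none and lost, as too close, in 1; this pair is part of that count. For a pair of the class that was not counted, take the difference in the zero-point-corrected energy to be its value in electronic energy: within 0.2 kcal/mol of that value eight times out of ten; the ranking is kept in 149 of 150 ranked pairs; one reaction energy alone shifts by 4.8 kcal/mol in the median, at least double the 0.1 kcal/mol of a difference; what is measured is the change of the kind of energy, not the error of the harmonic treatment. In this pair the difference is the same to the tenth at both settings, within the rule's 0.2 kcal/mol; and the pentafluorophenyl member keeps the lower reaction energy from electronic energy to the zero-point-corrected energy.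

How often such an estimate holds was counted on some computed cases of the class; for further cases it may hold less often.

B3LYP-D3(BJ)/def2-SVP puts the electronic reaction energies too high: on the same geometries ωB97M-V/def2-TZVP gives +33.5 kcal/mol for the pentafluorophenyl member and +36.0 kcal/mol for the 4-(methoxycarbonyl)phenyl member.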